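Which bonds change in the step `Fc1ccc[nH:3][c:1]1=[O:9].[OH2:6]>>Fc1ccc[n:3][c:1]1[OH:9].[OH2:6]`, what does its transition state look like, and how high is its barrier?

H3-O6 and O9-H6 form, and H3-N3 and O6-H6 break. The step drawn here, read from left to right, is a tautomerisation by a 1,3-proton shift over one relay molecule. Partner A is `[O:9]=[c:1]1[nH:3]cccc1F`, which bears C1, N3, H3 and O9, and partner B is `[OH2:6]`, which bears H6 and O6. Partner A has a six-membered ring. In that ring C1 stands between N3 and the carbon that bears the fluorine, and O9 sits on C1. As drawn on the left, N3 bears H3; on the right, N3 bears no hydrogen and O9 bears the former H6. C1-O9 drops to a single bond. O6 starts out bonded to H6 and ends up bonded to the former H3. Partner B hands H6 to O9 and takes H3 from N3.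

Does the path stop anywhere between its two ends, or does it cross one saddle point? The path has a single stage.

How long are the four bonds at that saddle point? The optimised structure has H3-O6 at 1.19 Å and O9-H6 at 1.25 Å and H3-N3 at 1.33 Å and O6-H6 at 1.19 Å at the transition state. The two bonds that break start out from an H3-N3 distance of 1.03 Å at the reactant end of the path and an O6-H6 distance of 0.98 Å. The two bonds that form arrive at an H3-O6 distance of 0.99 Å at the product end of the path and an O9-H6 distance of 1.00 Å.

For the next question, by bond order is meant the Wiberg bond order in the IAO basis, by charge the IAO charge. How far has each bond come at the transition state? The bond order of H3-O6 at the transition state, 0.46, and that of O9-H6, 0.41, are about the same. For the two bonds that break, the bond order of H3-N3 at the transition state, 0.42, and that of O6-H6, 0.46, are about the same. The carbon-oxygen bond shows a C1-O9 bond order of 1.27 at the transition state. On average the four forming and breaking bonds stand at 52% of their change in bond order. The calculation adds a synchronicity of 0.95 at the transition state. Where does this point lie between reactant and product? This is a central transition state.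

How high is the step? Unless something else is named, barriers are counted from the complex of the two partners and given in electronic energy, in a conductor-like polarizable continuum model of water, at B3LYP-D3(BJ)/ma-def2-SVP (with p functions on hydrogen); the geometries were optimised in that medium too. The calculation finds a 16.4 kcal/mol barrier in electronic energy above the complex of the two partners at B3LYP-D3(BJ)/ma-def2-SVP (with p functions on hydrogen) in a conductor-like polarizable continuum model of water.

Which pairing of frontier orbitals lies closer? The gap from the HOMO of partner B to the LUMO of partner A, 7.2 eV, is smaller than the gap from the HOMO of partner A to the LUMO of partner B, 7.7 eV.

What does it cost to bend each partner into its shape at the saddle point? The electronic distortion energy of partner B at B3LYP-D3(BJ)/ma-def2-SVP (with p functions on hydrogen) in a conductor-like polarizable continuum model of water, 19.7 kcal/mol, is smaller than that of partner A, 33.1 kcal/mol. Against this cost stands an electronic interaction energy of -42.1 kcal/mol between the two distorted partners at the transition state at B3LYP-D3(BJ)/ma-def2-SVP (with p functions on hydrogen) in a conductor-like polarizable continuum model of water.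

Where does the step end? The calculation arrives at a reaction energy that comes to 5.9 kcal/mol in electronic energy between the minima at the two ends of the path at B3LYP-D3(BJ)/ma-def2-SVP (with p functions on hydrogen) in a conductor-like polarizable continuum model of water.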